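In `CO[CH2:4][C:1][Cl:6]>>CO/[CH:4]=[CH:1]/[Cl:6]`, the bond H4-C1 has to form and the bond H4-C4 has to break. In the reactant, C1 has only two neighbours, C4 and Cl6; in the product, H4 is its third. C4 keeps the methoxy oxygen and its other hydrogen, and C4-C1 rises to a double bond. As drawn, from left to right, this step is a 1,2-shift of hydrogen in a singlet carbene.

The saddle point and the minima on both sides were optimised at B3LYP-D3(BJ)/def2-SVP, and each further level in this text is a single point on those geometries. How high is the barrier of this step at each level? How far does the number differ from one level to the next? What follows is electronic energy at B3LYP-D3(BJ)/def2-SVP in the gas phase wherever nothing else is named, with each barrier counted from the reactant at its lowest located minimum.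

Three of the single-point levels share one functional and differ in basis set. In electronic energy in the gas phase, the change from B3LYP-D3(BJ)/def2-SVP to ωB97X-D/def2-SVP//B3LYP-D3(BJ)/def2-SVP moves the barrier, counted from the reactant at its lowest located minimum, by 0.6 kcal/mol, which counts as about the same. The second member of that series comes next: in electronic energy in the gas phase, the change from B3LYP-D3(BJ)/def2-SVP to ωB97X-D/def2-TZVP//B3LYP-D3(BJ)/def2-SVP moves the barrier, counted from the reactant at its lowest located minimum, by 0.6 kcal/mol, which counts as about the same. For its third member, in electronic energy in the gas phase, the change from B3LYP-D3(BJ)/def2-SVP to ωB97X-D/6-311+G(d,p)//B3LYP-D3(BJ)/def2-SVP moves the barrier, counted from the reactant at its lowest located minimum, by 0.6 kcal/mol, which counts as about the same. Two other functionals remain. With the first of them, in electronic energy in the gas phase, the change from B3LYP-D3(BJ)/def2-SVP to M06-2X/6-311+G(d,p)//B3LYP-D3(BJ)/def2-SVP lowers the barrier, counted from the reactant at its lowest located minimum, by 1.1 kcal/mol. With the second, in electronic energy in the gas phase, the change from B3LYP-D3(BJ)/def2-SVP to ωB97M-V/def2-TZVP//B3LYP-D3(BJ)/def2-SVP moves the barrier, counted from the reactant at its lowest located minimum, by 0.6 kcal/mol, which counts as about the same.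

Now the barriers themselves, beginning at the level of the geometries. The calculation assigns the step a 5.2 kcal/mol barrier in electronic energy above the reactant at its lowest located minimum at B3LYP-D3(BJ)/def2-SVP in the gas phase. The series with the shared functional opens with a 4.6 kcal/mol barrier in electronic energy above the reactant at its lowest located minimum at ωB97X-D/def2-SVP//B3LYP-D3(BJ)/def2-SVP in the gas phase. Its second member has a 4.6 kcal/mol barrier in electronic energy above the reactant at its lowest located minimum at ωB97X-D/def2-TZVP//B3LYP-D3(BJ)/def2-SVP in the gas phase. Its third member has a 4.7 kcal/mol barrier in electronic energy above the reactant at its lowest located minimum at ωB97X-D/6-311+G(d,p)//B3LYP-D3(BJ)/def2-SVP in the gas phase. The two other functionals then supply a 4.2 kcal/mol barrier in electronic energy above the reactant at its lowest located minimum at M06-2X/6-311+G(d,p)//B3LYP-D3(BJ)/def2-SVP in the gas phase. The last single point yields a 4.7 kcal/mol barrier in electronic energy above the reactant at its lowest located minimum at ωB97M-V/def2-TZVP//B3LYP-D3(BJ)/def2-SVP in the gas phase.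

What separates the two ends of the step, reactant and product? The level of the geometries assigns the step a reaction energy in electronic energy between the separate, relaxed molecules of the two sides at B3LYP-D3(BJ)/def2-SVP in the gas phase that comes to -64.0 kcal/mol. The series with the shared functional opens with a reaction energy in electronic energy between the separate, relaxed molecules of the two sides at ωB97X-D/def2-SVP//B3LYP-D3(BJ)/def2-SVP in the gas phase that comes to -64.5 kcal/mol. Its second member has a reaction energy in electronic energy between the separate, relaxed molecules of the two sides at ωB97X-D/def2-TZVP//B3LYP-D3(BJ)/def2-SVP in the gas phase that comes to -62.6 kcal/mol. Its third member has a reaction energy in electronic energy between the separate, relaxed molecules of the two sides at ωB97X-D/6-311+G(d,p)//B3LYP-D3(BJ)/def2-SVP in the gas phase that comes to -62.6 kcal/mol. The two other functionals then supply a reaction energy in electronic energy between the separate, relaxed molecules of the two sides at M06-2X/6-311+G(d,p)//B3LYP-D3(BJ)/def2-SVP in the gas phase that comes to -63.2 kcal/mol. The last single point yields a reaction energy in electronic energy between the separate, relaxed molecules of the two sides at ωB97M-V/def2-TZVP//B3LYP-D3(BJ)/def2-SVP in the gas phase that comes to -60.7 kcal/mol.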